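Groups around the reacting atoms, straight off the drawing: `C[Si](C)(C)[C:6]1=[CH:1][C@@H:9]2[O:3][C:10](=O)[C@H:2]1[CH:4]=[C:5]2C(F)F>>C[Si](C)(C)[c:6]1[cH:1][cH:9][c:5](C(F)F)[cH:4][cH:2]1.O=[C:10]=[O:3]`. The step drawn here, read from left to right, is a retro-Diels-Alder loss of carbon dioxide from the bicyclic adduct of a 2-pyrone and an alkyne.

C2 and C9 are the two bridgeheads of the reactant, each a ring carbon with one hydrogen and a stereocentre as drawn. Three bridges of two atoms join them: C6-C1 and C4-C5, both drawn as carbon-carbon double bonds, and the lactone link O3-C10. C2 carries C10, the carbonyl carbon of the lactone, and C9 carries O3, its ring oxygen. The trimethylsilyl group stands on C6, directly beside C2. The difluoromethyl group stands on C5, directly beside C9. C1 and C4 each bear one hydrogen.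

Two bonds break: C2-C10 and C9-O3, one at each bridgehead. The lactone bridge leaves as one molecule, the carbon dioxide on the right of the arrow, with C10 as its carbon and O3 as one of its two oxygens. O3-C10 rises to a double bond. The other product is the six-membered carbon ring C2, C6, C1, C9, C5, C4, now a benzene ring. C2-C6, C2-C4, C1-C9 and C9-C5, single in the reactant, gain double-bond character there, and C6-C1 and C4-C5 become ring bonds of the benzene. The trimethylsilyl and difluoromethyl groups stand para to each other on that ring, on C6 and C5. The product has no stereocentres.

The energies are electronic, in the gas phase; each reaction energy is taken between the separate, relaxed molecules of the two sides; only the level of the energy changes: the geometries are those of B3LYP-D3(BJ)/def2-SVP. The reaction energy of this step is -43.9 kcal/mol at B3LYP-D3(BJ)/def2-SVP, -40.1 kcal/mol at ωB97M-V/def2-TZVP: a shift of +3.8 kcal/mol. Over 367 counted steps of this class, the shift has its median at +3.6 kcal/mol; +3.0 kcal/mol to +4.4 kcal/mol holds eight of ten; among those counted, this step lies inside that span. For a further step in this class, add 3.6 kcal/mol to the value at B3LYP-D3(BJ)/def2-SVP, and the result estimates its reaction energy at ωB97M-V/def2-TZVP, with a margin of 0.8 kcal/mol, that span's farthest reach from its median; that margin is on the change of level alone. This step by the rule: -43.9 kcal/mol plus 3.6 kcal/mol comes to -40.3 kcal/mol; the value computed at ωB97M-V/def2-TZVP is -40.1 kcal/mol; 0.2 kcal/mol apart, inside the margin.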